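Take a look at the reaction as drawn, `C[CH:2]=[C:6]=O.Fc1cc(F)cc([CH:8]=[O:1])c1>>C[C@H:2]1[C:6](=O)[O:1][C@@H:8]1c1cc(F)cc(F)c1`. The ketene `C[CH:2]=[C:6]=O` carries a methyl group and a hydrogen on C2, and its central carbon C6 bears the ketene oxygen. The aldehyde oxygen O1 is doubly bonded to C8, and C8 bears a hydrogen and an aryl ring. You can see what has to happen: C2-C8 forms, C6-O1 forms, and both C2-C6 and C8-O1 drop to single bonds. The product `C[C@H]1C(=O)O[C@@H]1c1cc(F)cc(F)c1` holds a four-membered ring.

What do we vary? One group only, the aryl ring on C8. In `[O:1]=[CH:8]c1cc(F)cc(F)c1` it is the 3,5-difluorophenyl group, and in `COc1ccccc1[CH:8]=[O:1]` it is the 2-methoxyphenyl group. That puts the change directly on an atom that gains a new bond. Note that the methoxy group stands on the ring carbon next to the one attached to C8, while the two fluorines stand further off.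

What would you say from the structures alone? The forecaster reasoned that the lone pair on O1 would push into C6 and that C2-C8 would close second. The forecaster expected positive charge to gather on O1 and C8, and that a ring feeding density into C8 would stabilize it. The forecaster thought the methoxy group would do just that. It reasoned that the two fluorines would pull density from the ring and dull the lone pair on O1. The forecaster expected the 2-methoxyphenyl member to have the lower barrier, and it guessed how wide the gap would be.

Barriers are counted from the separated molecules; unless something else is named they are given in electronic energy, in the gas phase, at ωB97M-V/def2-TZVP//B3LYP-D3(BJ)/def2-SVP. The blind forecast that the 2-methoxyphenyl member would have the lower barrier holds: the barrier in electronic energy above the separated molecules at ωB97M-V/def2-TZVP//B3LYP-D3(BJ)/def2-SVP in the gas phase for the 3,5-difluorophenyl member, 22.7 kcal/mol, is higher than that for the 2-methoxyphenyl member, 20.3 kcal/mol. On the size of the gap, the blind forecast of 2.0 kcal/mol for the gap by which the 2-methoxyphenyl member would lie below the other, both barriers taken in electronic energy above the separated molecules at ωB97M-V/def2-TZVP//B3LYP-D3(BJ)/def2-SVP in the gas phase, came out 0.4 kcal/mol too small, which counts as a hit. Going from one aryl group to the other, the barrier in electronic energy above the separated molecules at ωB97M-V/def2-TZVP//B3LYP-D3(BJ)/def2-SVP in the gas phase of the 2-methoxyphenyl member lies 2.4 kcal/mol below that of the 3,5-difluorophenyl member. Beside that stands a second pair of barriers: the barrier in electronic energy above the separated molecules at B3LYP-D3(BJ)/def2-SVP in the gas phase for the 3,5-difluorophenyl member, 16.1 kcal/mol, is higher than that for the 2-methoxyphenyl member, 13.5 kcal/mol.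

What do the two transition states look like? Charges are IAO charges and bond orders are Wiberg bond orders in the IAO basis, at B3LYP-D3(BJ)/def2-SVP. Start with the bond that ends on C8, the atom carrying the change. C2-C8 at the transition state of the 3,5-difluorophenyl member, 2.55 Å, is shorter than that bond at the transition state of the 2-methoxyphenyl member, 2.59 Å. Now turn to the bond at the oxygen end of the aldehyde. C6-O1 at the transition state of the 2-methoxyphenyl member, 1.58 Å, is shorter than that bond at the transition state of the 3,5-difluorophenyl member, 1.64 Å.

Next, compare each member with itself. Taking the two new bonds in turn, at the transition state of the 3,5-difluorophenyl member, C2-C8 is less advanced than C6-O1, and at the transition state of the 2-methoxyphenyl member, C6-O1 is further along than C2-C8. Along the path, the transition state of the 3,5-difluorophenyl member is early, and the transition state of the 2-methoxyphenyl member is central. On the reacting atoms, the two members are about the same in the charge on C2, the charge on C6, the charge on C8 and the charge on O1, all at the transition state.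

Where does the step end? The reaction energy in electronic energy between the separate, relaxed molecules of the two sides at ωB97M-V/def2-TZVP//B3LYP-D3(BJ)/def2-SVP in the gas phase for the 3,5-difluorophenyl member, -32.4 kcal/mol, is higher than that for the 2-methoxyphenyl member, -33.8 kcal/mol.

Does the barrier go along with the C6-O1 distance at the transition state? In this pair the lower barrier in electronic energy above the separated molecules at ωB97M-V/def2-TZVP//B3LYP-D3(BJ)/def2-SVP in the gas phase goes with the shorter C6-O1 distance at the transition state.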